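What does one see first in `C=[N:1][CH2:2][O:5][CH2:6]C`? The forecaster thought at once of a four-centre exchange among N1, C2, O5 and C6. The drawn structures say what has to happen: C6-N1 forms, C6-O5 breaks, C2-N1 breaks, and C2-O5 rises to a double bond, so that `C=O` leaves and `C=NCC` remains. No hydrogen moves in any of this.

The forecaster reasoned that a closed-shell exchange of heavy atoms in so small a ring would be costly, since the orbitals should overlap poorly there. It expected some relief from the lone pairs on nitrogen and oxygen, and it thought that the ethyl carbon could carry a developing positive charge. On balance the forecaster expected a barrier above what pericyclic reactions usually ask. For the geometry, the forecaster pictured a long forming bond to nitrogen, and it expected the breaking bond to oxygen to be stretched but the shorter of the two. The forecaster judged the reaction to be close to thermoneutral, so it expected the saddle point to lie in the middle of the path.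

What has to be known before any of this can be weighed? To begin with, the geometry of the four reacting atoms. They form a ring of four atoms at the saddle point. How close has nitrogen come to the ethyl carbon? The optimised structure has C6-N1 at 2.09 Å at the transition state, on the way to C6-N1 at 1.45 Å at the product end of the path. The blind forecast of 2.05 Å for C6-N1 at the transition state was 0.04 Å too short, which counts as a hit. How far has oxygen let go of that same carbon? The bond starts with C6-O5 at 1.42 Å at the reactant end of the path, and the saddle point shows C6-O5 at 2.20 Å at the transition state. On this length, the forecast of 1.95 Å for C6-O5 was 0.25 Å too short. And the bond that ties nitrogen to the methylene carbon? In the calculation it goes from C2-N1 at 1.45 Å at the reactant end of the path to C2-N1 at 1.48 Å at the transition state.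

Next, the height of the saddle point. A convention is needed for that: barriers are counted from the minimum at the reactant end of the path; unless something else is named they are given in electronic energy, in the gas phase, at ωB97M-V/def2-TZVP//B3LYP-D3(BJ)/def2-SVP. The climb comes out as a barrier in electronic energy above the minimum at the reactant end of the path at ωB97M-V/def2-TZVP//B3LYP-D3(BJ)/def2-SVP in the gas phase that comes to 75.7 kcal/mol. The blind forecast of 55.0 kcal/mol for the barrier in electronic energy above the minimum at the reactant end of the path at ωB97M-V/def2-TZVP//B3LYP-D3(BJ)/def2-SVP in the gas phase was 20.7 kcal/mol too low. Where does the path end in energy? The computed answer is a reaction energy in electronic energy between the minima at the two ends of the path at ωB97M-V/def2-TZVP//B3LYP-D3(BJ)/def2-SVP in the gas phase that comes to 9.3 kcal/mol. At this level, the reaction lies further uphill than the forecaster's guess of close to thermoneutral.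

One question is left: how much of the bonding change is done at the top? Lengths alone are a rough guide here, and a second convention is needed: the bond orders are of Wiberg's kind, in the IAO basis and the charges are IAO charges, at B3LYP-D3(BJ)/def2-SVP. Bond by bond, C6-N1 has made 42% of its change in bond order at the transition state, and C6-O5 has made 62% of its change in bond order. For the third bond, C2-N1 has made 10% of its change in bond order. As for the sequence, along the path C6-O5 changes before C2-N1, and along the path C2-N1 lags behind C6-N1. Over the whole set, on average the three forming and breaking bonds stand at 38% of their change in bond order at the transition state. As to where that places the saddle point, the blind forecast that the transition state would be central does not hold: this is an early transition state.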